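`C[C:4](O)([C:9]#N)[C:5](C)(C)[OH:2]`

Three bonds carry this step. O2-C9 forms, while C4-C9 breaks and C5-O2 breaks. C4-C5, drawn single in the starting material, rises to a double bond in the product.

The starting material is `C[C:4](O)([C:9]#N)[C:5](C)(C)[OH:2]`. C4 bears a methyl group, a hydroxyl group and the cyano group whose carbon is C9. Its neighbour C5 bears two methyl groups and the hydroxyl oxygen O2. The cyano carbon and the hydroxyl oxygen therefore sit on adjacent carbons, and the step takes them both off the skeleton as one small molecule, `N#[C:9][OH:2]`, in which O2 is attached to C9. What stays is the enol `C[C:4](O)=[C:5](C)C`, with the other hydroxyl group still on C4 and the two methyl groups still on C5.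

At the saddle point the reacting atoms C4, C5, O2 and C9 form a ring of four atoms. The written scheme is `C[C:4](O)([C:9]#N)[C:5](C)(C)[OH:2]>>C[C:4](O)=[C:5](C)C.N#[C:9][OH:2]`.

As someone who makes molecules, I put plain questions to a result like this. How high is the barrier for pulling two groups off neighbouring carbons through such a ring? Does the reaction energy carry a price too? And how much does the answer depend on the level that is quoted with it?

A word on bookkeeping comes before any energy: what follows is electronic energy at B3LYP-D3(BJ)/def2-SVP in the gas phase wherever nothing else is named, with each barrier counted from the minimum at the reactant end of the path. The saddle point and the minima on both sides were all optimised at that level, and every other level is a single point on those same geometries.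

For the geometry's own level, the calculation finds a barrier of 66.2 kcal/mol in electronic energy above the minimum at the reactant end of the path at B3LYP-D3(BJ)/def2-SVP in the gas phase. Between the end points it has a 14.5 kcal/mol reaction energy in electronic energy between the minima at the two ends of the path at B3LYP-D3(BJ)/def2-SVP in the gas phase.

I take the remaining levels by name, starting with the one whose name differs only by the missing correction term. There the step shows a barrier of 66.1 kcal/mol in electronic energy above the minimum at the reactant end of the path at B3LYP/def2-SVP//B3LYP-D3(BJ)/def2-SVP in the gas phase. As for the shift, set against B3LYP-D3(BJ)/def2-SVP, B3LYP/def2-SVP//B3LYP-D3(BJ)/def2-SVP moves the barrier, counted from the minimum at the reactant end of the path, by 0.1 kcal/mol, which counts as about the same, both in electronic energy in the gas phase. The end points are separated by a 13.2 kcal/mol reaction energy in electronic energy between the minima at the two ends of the path at B3LYP/def2-SVP//B3LYP-D3(BJ)/def2-SVP in the gas phase.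

Next come the two levels with the other basis set. One of them yields a barrier of 75.9 kcal/mol in electronic energy above the minimum at the reactant end of the path at M06-2X/def2-TZVP//B3LYP-D3(BJ)/def2-SVP in the gas phase. Here, set against B3LYP-D3(BJ)/def2-SVP, M06-2X/def2-TZVP//B3LYP-D3(BJ)/def2-SVP raises the barrier, counted from the minimum at the reactant end of the path, by 9.7 kcal/mol, both in electronic energy in the gas phase. Its companion number is a 19.5 kcal/mol reaction energy in electronic energy between the minima at the two ends of the path at M06-2X/def2-TZVP//B3LYP-D3(BJ)/def2-SVP in the gas phase.

The remaining level assigns the step a barrier of 72.6 kcal/mol in electronic energy above the minimum at the reactant end of the path at ωB97M-V/def2-TZVP//B3LYP-D3(BJ)/def2-SVP in the gas phase. For the two ends it has a 20.9 kcal/mol reaction energy in electronic energy between the minima at the two ends of the path at ωB97M-V/def2-TZVP//B3LYP-D3(BJ)/def2-SVP in the gas phase. On the barrier, set against B3LYP-D3(BJ)/def2-SVP, ωB97M-V/def2-TZVP//B3LYP-D3(BJ)/def2-SVP raises the barrier, counted from the minimum at the reactant end of the path, by 6.4 kcal/mol, both in electronic energy in the gas phase.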